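The bond that has to be made in `C[C:5]#[N+:4][N-:6]/[CH:2]=[N:7]/c1cccc(C#N)c1>>C[c:5]1[n:4][n:6][cH:2][n:7]1-c1cccc(C#N)c1` is C5-N7, and none has to be broken. Read along the chain, the reactant runs from the methyl group on C5 through N4 and N6 to C2 and on to N7. C5 and N4 are joined by a triple bond, and N4 carries the formal positive charge. N6 carries the formal negative charge and is singly bonded to both N4 and C2. C2 carries one hydrogen and is double-bonded to N7. N7 in turn bears the phenyl ring, whose cyano group stands meta to N7. The two ends of this chain, C5 and N7, are the atoms that the new bond joins. The product `C[c:5]1[n:4][n:6][cH:2][n:7]1-c1cccc(C#N)c1` holds a five-membered ring of two carbon atoms and three nitrogen atoms. Comparing the two drawings, C2-N7 drops to a single bond and N6-C2 rises to a double bond. C5-N4 is drawn as a triple bond on the left and as a ring bond on the right. Both formal charges of the reactant are absent from the product. The cyano group and the phenyl ring are drawn alike on both sides, so all the drawn changes lie within the chain from C5 to N7. The step drawn here, read from left to right, is a ring closure of an N-imidoyl nitrile imine to a 4H-1,2,4-triazole.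

For the numbers that come next, here the level is B3LYP-D3(BJ)/def2-SVP in the gas phase, energies are told in electronic energy and a barrier is measured from the minimum at the reactant end of the path, save where something else is named. In the same way, the bond orders are of Wiberg's kind, in the IAO basis. The path runs in one stage. Where does the transition state lie? The transition state is reached at 16% of the stretch of the path in which the bonds change. The bond to look at is C5-N7: 16% into the stretch of the path in which the bonds change, the electronic energy at B3LYP-D3(BJ)/def2-SVP in the gas phase stands at 6.4 kcal/mol above the minimum at the reactant end of the path; C5-N7 is 2.44 Å long (bond order 0.19). How high is the barrier? The climb comes out as a barrier of 6.4 kcal/mol at B3LYP-D3(BJ)/def2-SVP in the gas phase, in electronic energy, above the minimum at the reactant end of the path, beside a barrier of 5.1 kcal/mol at ωB97M-V/def2-TZVP//B3LYP-D3(BJ)/def2-SVP in the gas phase, in electronic energy, above the minimum at the reactant end of the path. How far has the forming bond come at the transition state? Early or late is judged here by the bond order: the forming bond has come 12% of its way at the transition state (early under 40%, late over 60%), which makes it early; the place on the way, in per cent of the stretch, is a second measure. Where does C5-N7 stand in its own change? C5-N7 reaches half of its change at 56% of the stretch of the path in which the bonds change. Then the bond to look at is C5-N7 once more: 99% into the stretch of the path in which the bonds change, the electronic energy at B3LYP-D3(BJ)/def2-SVP in the gas phase stands at 29.8 kcal/mol below the minimum at the reactant end of the path; C5-N7 is 1.48 Å long (bond order 1.10). At 99% of that stretch the path is not yet at its end: the energy there lies 16.1 kcal/mol above the minimum at the product end of the path. For the whole step, the calculation gives a -45.9 kcal/mol reaction energy at B3LYP-D3(BJ)/def2-SVP in the gas phase, in electronic energy, between the minima at the two ends of the path. This step's reaction energy is better taken from ωB97M-V/def2-TZVP, which on the same geometries gives -53.5 kcal/mol.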